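Student: In `O=c1o[cH:7][c:8](C(F)(F)F)[cH:5][cH:2]1.COB(OC)[C:4]#[CH:1]>>COB(OC)[C:4]1=[CH:1][C@@H:7]2OC(=O)[C@H:2]1[CH:5]=[C:8]2C(F)(F)F`, how far along its path does the saddle point lie, and does this step go with its class?

Tutor: Start with the bonds that have to be made: C2-C4 and C7-C1 form, and each joins one carbon of the alkyne to one carbon of the pyrone. The step drawn here, read from left to right, is a Diels-Alder reaction of a 2-pyrone with an alkyne.

Nothing has to be broken outright here: the other four bonds that change only change their order. Read the pyrone `O=c1[cH:2][cH:5][c:8](C(F)(F)F)[cH:7]o1` round its ring of six atoms, five carbons and one oxygen. From the ring oxygen we come to C7, then C8, C5 and C2; C2 is bonded to the carbonyl carbon, and that carbon is bonded to the ring oxygen. The stretch of four carbons from C7 to C2 is the part that reacts, and C7 and C2 are its two ends. C7 carries a hydrogen and is bonded to the ring oxygen. C2 carries a hydrogen and is bonded to the carbonyl carbon. C8 bears the trifluoromethyl group and is bonded to C7. C5 carries a hydrogen.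

The other reactant, `[CH:1]#[C:4]B(OC)OC`, is a terminal alkyne. C1 carries a hydrogen, and C4 carries a boron atom with two methoxy groups on it. C4 bonds to C2, and C1 bonds to C7. The boron-bearing carbon thus ends up bonded to the carbon beside the carbonyl group, and the hydrogen-bearing alkyne carbon ends up bonded to the carbon beside the ring oxygen.

Now read the product, `COB(OC)[C:4]1=[CH:1][C@@H:7]2OC(=O)[C@H:2]1[CH:5]=[C:8]2C(F)(F)F`. C5-C8 rises to a double bond, while C2-C5 and C8-C7 each drop to a single bond. C4-C1 goes from a triple bond to a double bond, and C4 keeps its boron group. A new six-membered carbon ring runs through C2, C4, C1, C7, C8 and C5. The ring oxygen and the carbonyl carbon stay on as a lactone bridge linking C7 and C2, so the product is bicyclic. C2 and C7 are its two bridgehead atoms, and each keeps its hydrogen. The trifluoromethyl group stays on C8, which is now a doubly bonded carbon bonded to the bridgehead C7.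

Energies are electronic, at B3LYP-D3(BJ)/def2-SVP in the gas phase, counted from the complex of the two partners; how far a bond has come means the share made of its change in Wiberg bond order between the path's two ends. The step has a barrier of 22.7 kcal/mol and a reaction energy of -25.1 kcal/mol. The saddle point in numbers: C2-C4 2.53 Å (bond order 0.23) and C7-C1 1.99 Å (bond order 0.46). There the two forming bonds have come 35% of their way on the mean; in its class, 234 steps computed alike, the median is 33% and eight of ten lie between 31% and 35%: this step lies at the upper edge of that span, within a point of its end. Halved at the median of their reaction energies, -32.0 kcal/mol, these steps show a median of 32% at the saddle points of the more downhill half and of 34% in the other half: in this class the bonds have come less far at the saddle points of the more downhill steps; this step is of the less downhill half. The 159 classes computed alike, cut in three by their median reaction energies: in the most downhill third (-108.0 kcal/mol to -34.6 kcal/mol) the classes' saddle points lie at a median of 26%, in the middle third at 39%, in the third at the uphill end (-9.5 kcal/mol to +38.3 kcal/mol) at 51%; this step's class, at -32.0 kcal/mol, is of the middle third; for related steps textbooks know this direction, the more downhill the earlier the saddle point, as the Hammond postulate. Eight of ten or more of the steps of this step's class keep within 2 points of its median; allow for as much on a next step of the class; less far the more downhill that next step is.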